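Let us take today's case from the drawing alone. The reactant is `N[C:8](=O)[NH:6]N[CH:9]=[O:2]`, and the product is `N[C:8](=O)[O:2][CH:9]1N[NH:6]1`. Look at what surrounds the reacting atoms. C8 is a carbonyl carbon that carries an amino group on one side and N6 on the other. N6 bears a hydrogen and is joined to a second nitrogen, and that nitrogen in turn carries C9, the carbon of a formyl group whose oxygen is O2. So N6 and C9 are separated by one nitrogen atom only.

What has to happen? In the product, C9 sits in a ring of three atoms with both nitrogens, so N6-C9 forms. The carbonyl carbon with its amino group has moved from nitrogen to oxygen: C8-O2 forms and N6-C8 breaks. The formyl double bond C9-O2 drops to a single bond. At the saddle point the reacting atoms N6, C8, O2 and C9 form a ring of four atoms.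

That leaves you with questions which the drawing leaves open. Do these bonds change together or one after the other? Where on the path does the transition state lie? And how high is the barrier?

Two conventions are needed for the walk along the path. On energies, what follows is electronic energy at B3LYP-D3(BJ)/def2-SVP in the gas phase wherever nothing else is named, with each barrier counted from the minimum at the reactant end of the path. On bonding, the bond orders are of Wiberg's kind, in the IAO basis.

Now go to the middle of the path and look at the four-membered arrangement: how close has N6 come to C9, how close has O2 come to C8, and how does N6 still hold on to C8? In the calculation, 51% into the stretch of the path in which the bonds change, the electronic energy at B3LYP-D3(BJ)/def2-SVP in the gas phase stands at 78.3 kcal/mol above the minimum at the reactant end of the path; N6-C9 is 1.50 Å long (bond order 0.77), C8-O2 is 1.95 Å long (0.29), N6-C8 is 1.65 Å long (0.66).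

Which bond moves ahead of which, then? As for the ring closure and the new link to oxygen, along the path C8-O2 lags behind N6-C9. For the ring closure and the bond that is given up, along the path N6-C9 changes before N6-C8. And the two bonds at C8? Here along the path N6-C8 and C8-O2 change together.

Where is the top? Computed along this same path, the transition state comes at 57% of the stretch of the path in which the bonds change. How high is it? The climb to that point comes out as a 79.3 kcal/mol barrier in electronic energy above the minimum at the reactant end of the path at B3LYP-D3(BJ)/def2-SVP in the gas phase. A second treatment of the energy on the same geometries yields a 74.0 kcal/mol barrier in electronic energy above the minimum at the reactant end of the path at ωB97M-V/def2-TZVP//B3LYP-D3(BJ)/def2-SVP in the gas phase.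

Finally, move on to the product end of the path. What do you look at there? Check the small ring at C9, check the link from O2 to C8, and see how distant N6 now is from the carbonyl carbon that it once held. At that end, 98% into the stretch of the path in which the bonds change, the electronic energy at B3LYP-D3(BJ)/def2-SVP in the gas phase stands at 52.1 kcal/mol above the minimum at the reactant end of the path; N6-C9 is 1.42 Å long (bond order 0.99), C8-O2 is 1.43 Å long (0.87), N6-C8 is 2.28 Å long (0.05).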